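`[CH:3]#[N+:4][S-:8].C[C:9](C)=[CH:5]CC#N>>C[C:9]1(C)[CH:3]=[N:4][S:8][C@@H:5]1CC#N`

`[CH:3]#[N+:4][S-:8].CC(C)O[CH:5]=[C:9](C)C>>CC(C)O[C@H:5]1[S:8][N:4]=[CH:3][C:9]1(C)C`

One class holds both reactions shown: taken from left to right as drawn, either one is a 1,3-dipolar cycloaddition of a nitrile sulfide to an alkene.

The two reactions differ in a single group, the one on C5: the cyanomethyl member carries a cyanomethyl group there, the isopropoxy member an isopropoxy group. The left-hand side of each holds two molecules. One is the nitrile sulfide, a chain of C3, N4 and S8 with a formal positive charge on N4 and a formal negative charge on S8. The other is an alkene whose double bond joins C9, which bears two methyl groups, to C5, which bears one hydrogen and the varied group. The right-hand side of each is one uncharged molecule with a five-membered ring of three carbon atoms, one nitrogen and one sulfur. In both reactions, C3-C9 forms and S8-C5 forms, and these two new bonds close the ring. What is gone is one bond of the triple C3-N4 link, now a double bond, and one of the double C9-C5 link, which drops to a single bond. The varied group sits directly on C5 on both sides, an atom whose bonds change. In the cyanomethyl member it is attached through its methylene carbon, which carries the cyano group; in the isopropoxy member it is attached through oxygen. On the right-hand side, C5 is the ring carbon between S8 and C9.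

For both members the reaction energy is taken between the separate, relaxed molecules of the two sides, right-hand side less left-hand side; only the level changes; the reaction energies stay electronic and in the gas phase; reaction energies are ranked with their signs, the more negative being the lower, and not ranked at 1.0 kcal/mol or less apart; the structures of reactants and products were optimised once, at B3LYP-D3(BJ)/def2-SVP, and both levels use them. At M06-2X/def2-TZVP the reaction energy of the cyanomethyl member is -47.3 kcal/mol and that of the isopropoxy member -46.1 kcal/mol: a difference of 1.2 kcal/mol, and the cyanomethyl member lies lower. The cyanomethyl member has a reaction energy of -52.1 kcal/mol at ωB97M-V/def2-TZVP, the isopropoxy member one of -51.8 kcal/mol; the two differ by 0.3 kcal/mol: too close to call. The difference, the isopropoxy member's reaction energy less the cyanomethyl member's, is what a formal exchange would cost or give: the isopropoxy member's reaction forwards together with the cyanomethyl member's backwards. The shifts from M06-2X/def2-TZVP to ωB97M-V/def2-TZVP are -4.8 kcal/mol (the cyanomethyl member) and -5.7 kcal/mol (the isopropoxy member): the difference goes from +1.2 kcal/mol to +0.3 kcal/mol, a change of 0.9 kcal/mol. For 1,131 pairs from 621 reactions of the class, signs aside, the median is 6.0 kcal/mol for a reaction energy's shift and 0.4 kcal/mol for a difference's change, and 0.8 kcal/mol bounds the change in eight pairs out of ten; a lower member is named at M06-2X/def2-TZVP in 890 pairs; at ωB97M-V/def2-TZVP that member stays lower in 823, gives way in none, and the call is too close in 67; this pair is part of that count. If the pair is a new one of this class, the difference at ωB97M-V/def2-TZVP can be put equal to the one at M06-2X/def2-TZVP, a rule that is off by 0.8 kcal/mol or less eight times out of ten; the ranking is kept in 823 of 890 ranked pairs; single reaction energies are shifted at least twice as much, 6.0 kcal/mol against 0.4 kcal/mol in the median; the counts compare one setting with the other and give no verdict on either level. Held against that rule, this pair's difference changes by 0.9 kcal/mol, outside the rule's 0.8 kcal/mol; at M06-2X/def2-TZVP the lower reaction energy belongs to the cyanomethyl member; at ωB97M-V/def2-TZVP the call is too close.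

How often such an estimate holds was counted on some computed cases of the class; for further cases it may hold less often.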